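Hydrogen and nothing else sits on the two end atoms of the nitrile imine `[CH:1]#[N+:7][NH-:2]`, one hydrogen on C1 and one on N2, while the alkene `CC/[CH:6]=[CH:3]/C` carries an ethyl group on C6 and a methyl group on C3, each of these two carbons also bearing one hydrogen. The reaction as drawn is `[CH:1]#[N+:7][NH-:2].CC/[CH:6]=[CH:3]/C>>CC[C@H:6]1[CH:1]=[N:7][NH:2][C@@H:3]1C`. As drawn, from left to right, this step is a 1,3-dipolar cycloaddition of a nitrile imine to an alkene.

The nitrile imine is a chain of three atoms besides its hydrogens. C1 is joined to N7 by a triple bond, and N7 is joined to N2 by a single bond. Formal charges stand on both nitrogens, plus on N7 and minus on N2, and the molecule as a whole is neutral. The alkene is an open chain of five carbons with its double bond between C6 and C3. As drawn, the ethyl and methyl groups lie on opposite sides of that bond.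

Read from left to right, two new bonds form. C1-C6 joins the carbon end of the nitrile imine to the alkene carbon that bears the ethyl group, and N2-C3 joins the nitrogen end to the alkene carbon that bears the methyl group. In the same step, C1-N7 drops to a double bond and C6-C3 drops to a single bond. The product `CC[C@H:6]1[CH:1]=[N:7][NH:2][C@@H:3]1C` is new in holding a ring of five atoms, and its structure is drawn with no formal charge. In that ring, C1 keeps its hydrogen and N2 keeps its hydrogen. C6 and C3 are stereocentres, each with a defined configuration as drawn, and each bears its alkyl group and one hydrogen.

Counted from the separated molecules: electronic energies, gas phase, geometries from B3LYP-D3(BJ)/def2-SVP throughout. The barrier of this step: 12.8 kcal/mol at B3LYP/def2-SVP; 6.4 kcal/mol at B3LYP-D3(BJ)/def2-SVP; the move, -6.4 kcal/mol. The class's own record, 173 steps computed alike: a median move of -6.6 kcal/mol, eight of ten from -7.9 kcal/mol to -5.7 kcal/mol: this step lies inside that span. For a next step of this class computed alike: add the class's median to the barrier at B3LYP/def2-SVP and allow for 1.3 kcal/mol: so near the sum came to the barrier at B3LYP-D3(BJ)/def2-SVP in eight of ten or more of these steps. This step's own sum, 6.2 kcal/mol, misses its barrier at B3LYP-D3(BJ)/def2-SVP by 0.2 kcal/mol: within the allowance.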